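`COC(=O)C[C:5]#[N+:1][S-:8].FC(F)(F)[C:4]#[CH:3]>>COC(=O)C[c:5]1[n:1][s:8][cH:3][c:4]1C(F)(F)F`

`COC(=O)C[C:5]#[N+:1][S-:8].c1cc([C:4]#[CH:3])co1>>COC(=O)C[c:5]1[n:1][s:8][cH:3][c:4]1-c1ccoc1`

Taken from left to right as drawn, the one reaction is a 1,3-dipolar cycloaddition of a nitrile sulfide to an alkyne and so is the other.

Common to both reactions is the nitrile sulfide on the left-hand side, in which S8 is bonded to N1 and N1 to C5, with C5 carrying a methylene group that bears the methyl ester. Its partner on the left-hand side is in each case an alkyne with a hydrogen on C3 and a substituent on C4. On the right-hand side of each reaction stands a single molecule with a five-membered ring, made up of C5, N1, S8, C3 and C4. Two bonds are new there, the same two in both reactions: C5-C4 forms and S8-C3 forms. No bond between two atoms is gone from the right-hand side; C5-N1 and C4-C3, drawn triple on the left-hand side, are aromatic ring bonds on the right-hand side. The formal charges, plus on N1 and minus on S8, are absent from the ring. The one group that is changed is the substituent on C4. In the trifluoromethyl member it is a trifluoromethyl group; in the 3-furyl member it is a 3-furyl group, a five-membered ring with one oxygen, joined to C4 through a ring carbon. On the left-hand side this group stands on C4, an alkyne carbon; on the right-hand side it stands on C4, a ring carbon between C5 and C3: on each side directly on an atom whose bonds change.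

At neither level is a structure relaxed again: reactants and products stand as optimised at B3LYP-D3(BJ)/def2-SVP; both reaction energies are defined alike: the difference between the separate, relaxed molecules of the two sides, with the left-hand side subtracted; what is compared throughout is the electronic reaction energy in the gas phase; lower means further towards the negative; at 1.0 kcal/mol or less apart, two reaction energies are too close to call. Taken at M06-2X/def2-TZVP, the reaction energy is -89.2 kcal/mol in the trifluoromethyl member's case and -82.7 kcal/mol in the 3-furyl member's; the difference comes to 6.5 kcal/mol, and the lower value belongs to the trifluoromethyl member. At ωB97M-V/def2-TZVP the reaction energy of the trifluoromethyl member is -95.4 kcal/mol and that of the 3-furyl member -89.5 kcal/mol; the two differ by 5.9 kcal/mol, with the trifluoromethyl member the lower. The difference, the 3-furyl member's reaction energy less the trifluoromethyl member's, is what a formal exchange would cost or give: the 3-furyl member's reaction forwards together with the trifluoromethyl member's backwards. The shifts from M06-2X/def2-TZVP to ωB97M-V/def2-TZVP are -6.2 kcal/mol (the trifluoromethyl member) and -6.8 kcal/mol (the 3-furyl member); the difference reads +6.5 kcal/mol at M06-2X/def2-TZVP and +5.9 kcal/mol at ωB97M-V/def2-TZVP and so changes by 0.6 kcal/mol. In this class, where 363 pairs of 281 reactions are counted, a reaction energy shifts by 7.0 kcal/mol in the median, a difference by 0.2 kcal/mol (sizes only); eight in ten differences change by 0.6 kcal/mol at most; a lower member is named at M06-2X/def2-TZVP in 195 pairs; at ωB97M-V/def2-TZVP that member stays lower in 185, gives way in none, and the call is too close in 10; this pair was itself counted. Looking ahead to the next pair of this class, the difference at M06-2X/def2-TZVP is kept as the estimate at ωB97M-V/def2-TZVP, with 0.6 kcal/mol either way covering eight cases out of ten; the ranking is kept in 185 of 195 ranked pairs; the 0.2 kcal/mol of a difference compares with 7.0 kcal/mol for a reaction energy on its own: at least double; whether either level is right in itself, these counts do not say. This pair's own difference changes by 0.6 kcal/mol between the two settings, within the rule's 0.6 kcal/mol; the trifluoromethyl member stays the lower member, at M06-2X/def2-TZVP and at ωB97M-V/def2-TZVP.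

How often such an estimate holds was counted on some computed cases of the class; for further cases it may hold less often.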